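`C[C:1]([CH:6]=[CH2:9])=[CH2:7].O=[N+]([O-])[C:5]#[C:3]C(F)(F)F>>C[C:1]1=[CH:6][CH2:9][C:5]([N+](=O)[O-])=[C:3](C(F)(F)F)[CH2:7]1`

`Br[C:1]([CH:6]=[CH2:9])=[CH2:7].O=[N+]([O-])[C:5]#[C:3]C(F)(F)F>>O=[N+]([O-])[C:5]1=[C:3](C(F)(F)F)[CH2:7][C:1](Br)=[CH:6][CH2:9]1`

The two reactions shown share their class: either one, taken from left to right as drawn, is a Diels-Alder reaction with an alkyne as the dienophile.

The single change between the two reactions stands on C1: the methyl member carries a methyl group there, the bromo member a bromine atom. On the left-hand side of each reaction stand two separate molecules. One is an open chain of four carbon atoms in the sequence C7, C1, C6, C9, with double bonds C1-C7 and C9-C6 joined by the single bond C6-C1. The other is an alkyne with the triple bond C5-C3, a nitro group on C5 and a trifluoromethyl group on C3. On the right-hand side of each reaction stands one molecule with a ring of six carbon atoms. For both members, C9-C5 forms and C7-C3 forms, and these two new bonds close the ring. No connection between atoms is lost. C1-C7 drops to a single bond, C9-C6 drops to a single bond, and C6-C1 rises to a double bond. The triple bond C5-C3 is drawn as a double bond on the right-hand side. On both sides the changed group stands on C1, an atom whose bonds change, and next to C7, one end of the new bond C7-C3.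

Lower means more negative or less positive, and a lower member is named only where the two differ by more than 1.0 kcal/mol; the structures of reactants and products were optimised once, in the gas phase, and both media use them; only the medium changes; the reaction energies stay electronic and at B3LYP-D3(BJ)/def2-SVP; a reaction energy is, for both members, the difference between the separate, relaxed molecules of the two sides, left-hand side subtracted from right-hand side. In the gas phase, -88.2 kcal/mol is computed as the reaction energy of the methyl member, -87.0 kcal/mol as that of the bromo member; the difference comes to 1.2 kcal/mol, and the lower value belongs to the methyl member. The methyl member has a reaction energy of -89.3 kcal/mol in a conductor-like polarizable continuum model of acetonitrile, the bromo member one of -88.1 kcal/mol; the difference comes to 1.2 kcal/mol, and the lower value belongs to the methyl member. The bromo member's reaction energy less the methyl member's equals the energy of an exchange on paper, in which the bromo member's reaction runs forwards and the methyl member's backwards. Between the gas phase and the conductor-like model of acetonitrile the shifts in reaction energy are -1.1 kcal/mol for the methyl member, -1.1 kcal/mol for the bromo member: the difference stays at +1.2 kcal/mol, the same to the tenth. For this class the count runs over 112 pairs, which draw on 157 reactions: the median sizes are 1.0 kcal/mol for the shift of a reaction energy and 0.4 kcal/mol for the change of a difference; in eight pairs out of ten the change stays at 0.9 kcal/mol or less; a lower member is named in the gas phase in 92 pairs; in the conductor-like model of acetonitrile that member stays lower in 84, gives way in none, and the call is too close in 8; this pair is one of the pairs counted for the class. On a further pair from this class, take the difference in the conductor-like model of acetonitrile to be its value in the gas phase: within 0.9 kcal/mol of that value eight times out of ten; the lower member stays the lower in 84 of 92 pairs that can be ranked; a difference changes by 0.4 kcal/mol in the median, a reaction energy on its own shifts by 1.0 kcal/mol: at least twice as much; the accuracy of the continuum model is not what these counts test. In this pair the difference is the same to the tenth at both settings, within the rule's 0.9 kcal/mol; in the gas phase as in the conductor-like model of acetonitrile, the lower reaction energy belongs to the methyl member.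

How often such an estimate holds was counted on some computed cases of the class; for further cases it may hold less often.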